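In the reaction `CS(=O)(=O)/[CH:3]=[CH:9]/[CH:4]=[CH2:2].C=C[CH:5]=[O:8]>>C=C[C@@H:5]1[C@H:3](S(C)(=O)=O)[CH:9]=[CH:4][CH2:2][O:8]1`, a methylsulfonyl group sits on C3, one terminal carbon of the diene, and a vinyl group sits on C5, the carbonyl carbon of acrolein. The step drawn here, read from left to right, is a hetero-Diels-Alder reaction of a diene with a heterodienophile. The left side holds two molecules. One is a chain of four carbons, C3, C9, C4 and C2, with double bonds at C3-C9 and C4-C2 and a single bond at C9-C4; its C2 end is an unsubstituted methylene. The other, acrolein, offers its carbonyl group C5-O8 as the reacting double bond. The right side holds one molecule, a six-membered ring of one oxygen and five carbons. Two bonds are new on the product side: C3-C5 forms between the sulfonyl-bearing carbon and the carbonyl carbon, and C2-O8 forms between the methylene end and the carbonyl oxygen. C3-C9 drops to a single bond, C4-C2 drops to a single bond and C5-O8 drops to a single bond, while C9-C4 rises to a double bond. The drawing shows no pair of bonded atoms parted. C3 and C5, adjacent in the ring, are stereocentres in the product. The transition state is endo, with the vinyl group as the reference group. Both reaction energies are differences between the separate, relaxed molecules of the two sides, product side less reactant side; throughout this class two molecules become one; geometries, harmonic frequencies and energies are all computed at B3LYP-D3(BJ)/def2-SVP in the gas phase; 298.15 K, every species an ideal gas at 1 atm. The electronic reaction energy of this step, -28.1 kcal/mol, becomes -8.6 kcal/mol in free energy: the correction amounts to +19.5 kcal/mol. +15.8 kcal/mol is the entropy term by itself: two freely moving molecules have become one, which trades translation and rotation for vibration; the remaining +3.7 kcal/mol of the correction comes from zero-point energy and thermal enthalpy. Whatever the class, over 22,021 computed steps in which two molecules become one, the largest with 28 non-hydrogen atoms, the median of the corrections is +18.1 kcal/mol and four in five fall between +16.1 kcal/mol and +19.7 kcal/mol; for a step whose class is not counted, that gives: electronic reaction energy plus 18.1 kcal/mol, margin 2.0 kcal/mol. That count is mostly of cycloadditions, though, and a whole class of any kind can lie outside its margin, often at about 15 kcal/mol. The 648 steps counted for this class have their median correction at +18.7 kcal/mol, and four in five of the corrections lie between +17.1 kcal/mol and +19.4 kcal/mol; this step's own correction lies over that range. For a further step of the class: add 18.7 kcal/mol to its electronic reaction energy to obtain the one in free energy; margin 1.6 kcal/mol, as far as that range reaches from the median; neither margin says how accurate a reaction energy is at this level: each measures the spread of the correction. For this step the count of molecules alone leads to -10.0 kcal/mol, the calculation to -8.6 kcal/mol: a gap of 1.4 kcal/mol, inside the count's margin of 2.0 kcal/mol. By the class's rule the estimate is -28.1 kcal/mol plus 18.7 kcal/mol, or -9.4 kcal/mol: a gap of 0.8 kcal/mol to the computed -8.6 kcal/mol, inside that rule's margin of 1.6 kcal/mol; of the two the class's rule lands nearer; since the class's margin is the longer side of the class's range, a step beyond the end nearer the median can still lie inside that margin.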